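The nitrone `C1CC1[N+:1](=[CH2:2])[O-:6]` carries a cyclopropyl group on N1. The same nitrogen holds O6 and the methylene end C2, and the drawing puts a formal positive charge on N1 and a formal negative charge on O6. The alkene `FC(F)(F)[CH:3]=[CH2:5]` has its trifluoromethyl group on C3, while C5 bears only hydrogens. Each end of the nitrone can therefore meet either alkene carbon, and the fork lies in which bonds form. Where C2-C3 and O6-C5 form, the substituted carbon is bonded to carbon: `C1CC1[N+:1](=[CH2:2])[O-:6].FC(F)(F)[CH:3]=[CH2:5]>>FC(F)(F)[C@H:3]1[CH2:2][N:1](C2CC2)[O:6][CH2:5]1`. Where C2-C5 and O6-C3 form, it is bonded to oxygen: `C1CC1[N+:1](=[CH2:2])[O-:6].FC(F)(F)[CH:3]=[CH2:5]>>FC(F)(F)[C@H:3]1[O:6][N:1](C2CC2)[CH2:2][CH2:5]1`. On either branch C2-N1 drops to a single bond, C3-C5 drops to a single bond, and a five-membered ring is drawn in the product. Each branch comes in an endo and an exo form, with the trifluoromethyl group as the reference group. That gives four paths, named by site and by shape. The two products as drawn are `FC(F)(F)[C@@H]1CON(C2CC2)C1` for the carbon site and `FC(F)(F)[C@@H]1CCN(C2CC2)O1` for the oxygen site on the exo path.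

The forecaster reasoned that the trifluoromethyl group would polarise the double bond. The forecaster thought that C5 would have the larger orbital coefficient. The forecaster argued that bonding C2 to C5 and O6 to C3 would pair the large coefficients. The forecaster reasoned that the trifluoromethyl group would sit better beside the forming carbon-oxygen bond than beside the forming carbon-carbon bond. The forecaster expected that both paths with the substituted carbon at oxygen would have barriers below both paths with the substituted carbon at carbon. The forecaster assumed that the endo form would bring only repulsion with the cyclopropyl group, and it expected that exo would have the lower barrier within each pair.

What follows is electronic energy at ωB97M-V/def2-TZVP on geometries from B3LYP-D3(BJ)/def2-SVP in the gas phase, with each barrier counted from the separated molecules, wherever nothing else is named. The blind forecast that the barriers would rise in the order the exo substituted carbon at oxygen path, the endo substituted carbon at oxygen path, the exo substituted carbon at carbon path and the endo substituted carbon at carbon path does not hold: in rising order of the barrier in electronic energy above the separated molecules at ωB97M-V/def2-TZVP//B3LYP-D3(BJ)/def2-SVP in the gas phase: the endo substituted carbon at carbon path, 9.6 kcal/mol, and the exo substituted carbon at carbon path, 10.0 kcal/mol, and the exo substituted carbon at oxygen path, 10.3 kcal/mol, about the same; the endo substituted carbon at oxygen path, 13.4 kcal/mol.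

The pair with the substituted carbon at carbon comes next: the barrier in electronic energy above the separated molecules at ωB97M-V/def2-TZVP//B3LYP-D3(BJ)/def2-SVP in the gas phase of the exo substituted carbon at carbon path and that of the endo substituted carbon at carbon path lie 0.4 kcal/mol apart, which counts as about the same. The endo substituted carbon at carbon path and the exo substituted carbon at carbon path lie too close to name a winner. Across the two sites, the barrier in electronic energy above the separated molecules at ωB97M-V/def2-TZVP//B3LYP-D3(BJ)/def2-SVP in the gas phase of the endo substituted carbon at carbon path and that of the exo substituted carbon at oxygen path lie 0.7 kcal/mol apart, which counts as about the same. Within the endo pair, the barrier in electronic energy above the separated molecules at ωB97M-V/def2-TZVP//B3LYP-D3(BJ)/def2-SVP in the gas phase of the endo substituted carbon at oxygen path lies 3.8 kcal/mol above that of the endo substituted carbon at carbon path.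

The next question concerns the two forming bonds at each saddle point. By bond order is meant the Wiberg bond order in the IAO basis, by charge the IAO charge, at B3LYP-D3(BJ)/def2-SVP. For the carbon site, the two forming bonds have made 41% of their change in bond order on average at the transition state of the endo substituted carbon at carbon path, and the two forming bonds have made 40% of their change in bond order on average at the transition state of the exo substituted carbon at carbon path. For the oxygen site, the two forming bonds have made 38% of their change in bond order on average at the transition state of the exo substituted carbon at oxygen path, and the two forming bonds have made 38% of their change in bond order on average at the transition state of the endo substituted carbon at oxygen path. As for the place of each saddle point on its path, the transition state of the endo substituted carbon at carbon path is central, and the transition state of the exo substituted carbon at carbon path is central. At the oxygen site, the transition state of the exo substituted carbon at oxygen path is early, and the transition state of the endo substituted carbon at oxygen path is early.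

The balance between the two forming bonds is a separate matter: in rising order of the synchronicity at the transition state: the exo substituted carbon at oxygen path, 0.84, and the endo substituted carbon at oxygen path, 0.87, about the same; the exo substituted carbon at carbon path, 0.99, and the endo substituted carbon at carbon path, 1.00, about the same. Bond by bond, C2-C3 and O6-C5 are about equally far along at the transition state of the endo substituted carbon at carbon path, and C2-C3 and O6-C5 are about equally far along at the transition state of the exo substituted carbon at carbon path.

The charges can be read path by path, beginning with the alkene carbons. The calculation has C5 with a charge of -0.30 e at the transition state of the exo substituted carbon at oxygen path and C3 with a charge of -0.15 e. The same two atoms show C5 with a charge of -0.30 e at the transition state of the endo substituted carbon at oxygen path and C3 with a charge of -0.15 e. At the other site the optimised structures have C3 with a charge of -0.24 e at the transition state of the endo substituted carbon at carbon path and C5 with a charge of -0.20 e. Its exo partner shows C3 with a charge of -0.24 e at the transition state of the exo substituted carbon at carbon path and C5 with a charge of -0.20 e. The two ends of the nitrone carry C2 with a charge of -0.18 e at the transition state of the exo substituted carbon at oxygen path and O6 with a charge of -0.42 e. At the carbon site they carry C2 with a charge of -0.18 e at the transition state of the endo substituted carbon at carbon path and O6 with a charge of -0.41 e.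

Beyond the saddle points lie the products. For the energy of the whole change, in rising order of the reaction energy in electronic energy between the separate, relaxed molecules of the two sides at ωB97M-V/def2-TZVP//B3LYP-D3(BJ)/def2-SVP in the gas phase: the endo substituted carbon at carbon path, -36.9 kcal/mol, and the endo substituted carbon at oxygen path, -36.9 kcal/mol, and the exo substituted carbon at carbon path, -36.9 kcal/mol, and the exo substituted carbon at oxygen path, -36.9 kcal/mol, about the same.

A second set of barriers stands beside the first, one for each path. It opens with a barrier on the endo substituted carbon at carbon path of 4.0 kcal/mol in electronic energy above the separated molecules at B3LYP-D3(BJ)/def2-SVP in the gas phase. Next comes a barrier on the exo substituted carbon at oxygen path of 4.6 kcal/mol in electronic energy above the separated molecules at B3LYP-D3(BJ)/def2-SVP in the gas phase. The third entry is a barrier on the endo substituted carbon at oxygen path of 7.8 kcal/mol in electronic energy above the separated molecules at B3LYP-D3(BJ)/def2-SVP in the gas phase. The fourth entry is a barrier on the exo substituted carbon at carbon path of 4.9 kcal/mol in electronic energy above the separated molecules at B3LYP-D3(BJ)/def2-SVP in the gas phase.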